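As drawn, `N/[N:8]=[NH+:2]/[CH2-:5]` carries a terminal amino group on N8, and N8 is doubly bonded to N2; N2 bears one hydrogen and a formal positive charge, and its neighbour C5 is a methylene end with a formal negative charge. The partner `C[CH3:6]` is ethane, in which C6 bears a methyl group and three hydrogens, one of them H6. The reaction as drawn is `N/[N:8]=[NH+:2]/[CH2-:5].C[CH3:6]>>C[CH2:6][CH2:5][NH:2][NH:8]N`. The bonds that change in this step: a carbon-carbon bond forms, a hydrogen-nitrogen bond forms, a carbon-hydrogen bond breaks and a nitrogen-nitrogen double bond becomes a single bond; the members of its class, steps that start from two molecules, drawn from a public data set and recomputed here, share this pattern. In the steps of one class the same bonds change and the same ones share an atom; the members have at most 9 non-hydrogen atoms. The reacting atoms are C5, N2 and N8 of the charged molecule and C6 and H6 of ethane. At the saddle point these atoms form a ring of five atoms. C6-H6 breaks, and C5-C6 forms between the methylene end and the carbon of ethane. H6 goes to N8, the nitrogen that bears the amino group, and N8-H6 forms in the same step. N8-N2 drops to a single bond. The product `C[CH2:6][CH2:5][NH:2][NH:8]N` is neutral, with both formal charges gone: N2 bears a propyl group and one hydrogen, and N8 bears the former H6 and the amino group, in a chain of three nitrogens joined by single bonds. The two barriers are taken from the separated molecules; one level serves throughout, B3LYP-D3(BJ)/def2-SVP in the gas phase, for geometries and harmonic frequencies too; in this class two molecules meet at the saddle point. At absolute zero the vibrations still hold energy, the zero-point energy; its change up to the saddle point corrects the electronic barrier. This step's barrier is 39.4 kcal/mol in electronic energy and 38.5 kcal/mol with zero-point energy: a correction of -0.9 kcal/mol. 36 steps of the class are counted: their median correction is -1.1 kcal/mol, and four of five run from -2.0 kcal/mol to -0.4 kcal/mol; this step's correction lies inside that range. To estimate a further step of this class, take 1.1 kcal/mol off its electronic barrier and expect to be within 0.9 kcal/mol, as for at least four in five counted steps. What the median correction gives here, 38.3 kcal/mol, misses the computed 38.5 kcal/mol by 0.2 kcal/mol: inside the margin.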